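Start with the labels in `C/[C:9](=[CH:4]/[C:1](C(F)(F)F)=[O:8])[O:2][C:3](=O)c1ncco1>>C[C:9](/[CH:4]=[C:1](/C(F)(F)F)[O:8][C:3](=O)c1ncco1)=[O:2]`: O8-C3 forms and O2-C3 breaks. As drawn, from left to right, this step is a 1,5-shift of an acyl group between the two oxygens of an enol ester of a 1,3-dicarbonyl compound. What moves? The carbonyl carbon C3, which carries the five-membered ring, leaves O2 on C9, the carbon with the methyl group, and ends up on O8 on C1, the carbon with the trifluoromethyl group. The chain between the two oxygens changes as well, as you can read off the drawing: C9-O2 rises to a double bond, O8-C1 drops to a single bond, C1-C4 rises to a double bond, and C4-C9 drops to a single bond.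

So how high is the barrier for this shift? And when somebody quotes you that barrier, which number do they mean: which kind of energy, and which level? Where does the step end up?

Let us settle the convention now: unless something else is named, an energy here is an electronic energy at ωB97M-V/def2-TZVP on geometries from B3LYP-D3(BJ)/def2-SVP in the gas phase, and a barrier is counted from the reactant at its lowest located minimum. For the saddle point of this shift, the calculation arrives at a barrier of 17.7 kcal/mol in electronic energy above the reactant at its lowest located minimum at ωB97M-V/def2-TZVP//B3LYP-D3(BJ)/def2-SVP in the gas phase.

That is the bare electronic energy, and you can go on from it. Zero-point energy is the energy that a molecule's vibrations retain even in their lowest state. With that term included, you have a barrier of 16.8 kcal/mol in electronic energy with zero-point energy above the reactant at its lowest located minimum at ωB97M-V/def2-TZVP//B3LYP-D3(BJ)/def2-SVP in the gas phase. What about enthalpy? Here you get a barrier of 16.5 kcal/mol in enthalpy above the reactant at its lowest located minimum at ωB97M-V/def2-TZVP//B3LYP-D3(BJ)/def2-SVP in the gas phase. Seen from the geometry's own level, going from electronic energy to enthalpy at B3LYP-D3(BJ)/def2-SVP in the gas phase lowers the barrier, counted from the reactant at its lowest located minimum, by 1.2 kcal/mol.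

Now free energy. The computed value is a barrier of 17.1 kcal/mol in free energy (harmonic, 1 atm) above the reactant at its lowest located minimum at ωB97M-V/def2-TZVP//B3LYP-D3(BJ)/def2-SVP in the gas phase. And if you treat the low modes differently? You then have a barrier of 17.2 kcal/mol in free energy (low modes after Grimme, 1 atm) above the reactant at its lowest located minimum at ωB97M-V/def2-TZVP//B3LYP-D3(BJ)/def2-SVP in the gas phase.

Next, change the standard state. The harmonic treatment now gives a barrier of 17.1 kcal/mol in free energy (harmonic, 1 M) above the reactant at its lowest located minimum at ωB97M-V/def2-TZVP//B3LYP-D3(BJ)/def2-SVP in the gas phase. With the low modes after Grimme, you arrive at a barrier of 17.2 kcal/mol in free energy (low modes after Grimme, 1 M) above the reactant at its lowest located minimum at ωB97M-V/def2-TZVP//B3LYP-D3(BJ)/def2-SVP in the gas phase.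

Now go back to the electronic energy, keep the geometries, and change only the level. On the geometries optimised at B3LYP-D3(BJ)/def2-SVP, the saddle point's and those of the minima on both sides, the barrier in electronic energy above the reactant at its lowest located minimum in the gas phase comes to 16.2 kcal/mol at B3LYP-D3(BJ)/def2-SVP, 15.8 kcal/mol at B3LYP/6-31G(d), 20.3 kcal/mol at M06-2X/def2-TZVP and 17.7 kcal/mol at ωB97M-V/def2-TZVP. Take each of two of these against the level of the geometries. Going from B3LYP-D3(BJ)/def2-SVP to B3LYP/6-31G(d)//B3LYP-D3(BJ)/def2-SVP, in electronic energy in the gas phase, moves the barrier, counted from the reactant at its lowest located minimum, by 0.4 kcal/mol, which counts as about the same. In the other case, going from B3LYP-D3(BJ)/def2-SVP to M06-2X/def2-TZVP//B3LYP-D3(BJ)/def2-SVP, in electronic energy in the gas phase, raises the barrier, counted from the reactant at its lowest located minimum, by 4.2 kcal/mol.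

Where does the step lead? The path shows a 0.7 kcal/mol reaction energy in electronic energy between the minima at the two ends of the path at B3LYP-D3(BJ)/def2-SVP in the gas phase. It also shows a 0.4 kcal/mol reaction energy in electronic energy between the minima at the two ends of the path at ωB97M-V/def2-TZVP//B3LYP-D3(BJ)/def2-SVP in the gas phase.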